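A: Take this step: `O=[C:3]=[C:1](Oc1ccccc1)/[CH:9]=[CH:6]\[CH:2]=[CH2:7]>>O=[C:3]1[CH2:7][CH:2]=[CH:6][CH:9]=[C:1]1Oc1ccccc1`. C1 carries a phenoxy group and is bonded to the ketene carbon C3, which holds the oxygen. C9 is the neighbour of C1 along the chain, and the chain ends at the methylene carbon C7.

B: Which bonds have to change?

A: C3-C7 forms, and this closes a six-membered ring. C1-C9 rises to a double bond. C6-C2 rises to a double bond. C3-C1 drops to a single bond, C9-C6 drops to a single bond, and C2-C7 drops to a single bond.

B: Where do the groups end up in the product?

A: C7 is a ring methylene beside the carbonyl carbon C3, and the phenoxy group stays on C1. As drawn, from left to right, this step is a six-electron ring closure of a dienylketene to a cyclohexa-2,4-dienone.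

B: Where does the geometry come from?

A: The saddle point and the minima on both sides were optimised at B3LYP-D3(BJ)/def2-SVP. Every other level is a single point on those geometries.

B: How high is the barrier, and how far does the number differ from level to level?

A: Let us take the shifts to begin with. Energies are given in electronic energy at B3LYP-D3(BJ)/def2-SVP in the gas phase, unless something else is named, and a barrier is counted from the reactant at its lowest located minimum.

B: What does going to PBE0-D3(BJ)/def2-TZVP do?

A: In electronic energy in the gas phase, the change from B3LYP-D3(BJ)/def2-SVP to PBE0-D3(BJ)/def2-TZVP//B3LYP-D3(BJ)/def2-SVP moves the barrier, counted from the reactant at its lowest located minimum, by 0.0 kcal/mol, which counts as about the same.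

B: And going to ωB97X-D/def2-SVP?

A: In electronic energy in the gas phase, the change from B3LYP-D3(BJ)/def2-SVP to ωB97X-D/def2-SVP//B3LYP-D3(BJ)/def2-SVP raises the barrier, counted from the reactant at its lowest located minimum, by 1.9 kcal/mol.

B: And going to ωB97X-D/def2-TZVP?

A: In electronic energy in the gas phase, the change from B3LYP-D3(BJ)/def2-SVP to ωB97X-D/def2-TZVP//B3LYP-D3(BJ)/def2-SVP raises the barrier, counted from the reactant at its lowest located minimum, by 3.0 kcal/mol.

B: What are the barriers themselves?

A: The barrier in electronic energy above the reactant at its lowest located minimum in the gas phase, always with the saddle point and the minima on both sides as optimised at B3LYP-D3(BJ)/def2-SVP, comes to 5.9 kcal/mol at B3LYP-D3(BJ)/def2-SVP, 5.9 kcal/mol at PBE0-D3(BJ)/def2-TZVP, 7.9 kcal/mol at ωB97X-D/def2-SVP and 8.9 kcal/mol at ωB97X-D/def2-TZVP.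

B: Now the energy of the whole step, from the open chain to the ring. What does each level give?

A: The geometry's own level gives a -36.1 kcal/mol reaction energy in electronic energy between the separate, relaxed molecules of the two sides at B3LYP-D3(BJ)/def2-SVP in the gas phase. Beside it stands a -37.7 kcal/mol reaction energy in electronic energy between the separate, relaxed molecules of the two sides at PBE0-D3(BJ)/def2-TZVP//B3LYP-D3(BJ)/def2-SVP in the gas phase. Then comes a -39.5 kcal/mol reaction energy in electronic energy between the separate, relaxed molecules of the two sides at ωB97X-D/def2-SVP//B3LYP-D3(BJ)/def2-SVP in the gas phase. The final entry is a -35.9 kcal/mol reaction energy in electronic energy between the separate, relaxed molecules of the two sides at ωB97X-D/def2-TZVP//B3LYP-D3(BJ)/def2-SVP in the gas phase.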